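`O=[C:3]1[CH2:1][CH:6]=[CH:7][C@@H:4](c2ccccc2Cl)[O:8]1`

The bonds to be broken in this step are C1-C3 and C4-O8, and no new pair of atoms becomes bonded. The reactant `O=[C:3]1[CH2:1][CH:6]=[CH:7][C@@H:4](c2ccccc2Cl)[O:8]1` is a six-membered ring of five carbons and one oxygen: the carbonyl carbon C3 stands between C1 and O8, C6 and C7 carry the ring's double bond, and C4 bears the chlorophenyl group. O8-C3 rises to a double bond, and C3 leaves with its two oxygens as carbon dioxide, `O=C=O`. C1-C6 and C7-C4 each rise to a double bond, and C6-C7 drops to a single bond. The chain of C1, C6, C7 and C4 leaves as the diene `C=C/C=C\c1ccccc1Cl`.

The saddle point of this step and the minima on both sides were optimised at B3LYP-D3(BJ)/def2-SVP in the gas phase. How high does the saddle point stand above the reactant at that level? What energy belongs to the step as a whole? And how far do these numbers differ at other levels, applied as single points to those same structures?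

Barriers are counted from the reactant at its lowest located minimum; unless something else is named they are given in electronic energy, in the gas phase, at B3LYP-D3(BJ)/def2-SVP. The climb to the saddle point comes out as a barrier of 41.1 kcal/mol in electronic energy above the reactant at its lowest located minimum at B3LYP-D3(BJ)/def2-SVP in the gas phase. The step as a whole carries a 0.2 kcal/mol reaction energy in electronic energy between the separate, relaxed molecules of the two sides at B3LYP-D3(BJ)/def2-SVP in the gas phase.

The next level keeps the basis set of the optimisation and replaces the functional, and in the calculation it yields a barrier of 50.0 kcal/mol in electronic energy above the reactant at its lowest located minimum at ωB97X-D/def2-SVP//B3LYP-D3(BJ)/def2-SVP in the gas phase. For the step as a whole, the same calculation assigns a 4.6 kcal/mol reaction energy in electronic energy between the separate, relaxed molecules of the two sides at ωB97X-D/def2-SVP//B3LYP-D3(BJ)/def2-SVP in the gas phase. Set against B3LYP-D3(BJ)/def2-SVP, ωB97X-D/def2-SVP//B3LYP-D3(BJ)/def2-SVP raises the barrier, counted from the reactant at its lowest located minimum, by 8.9 kcal/mol, both in electronic energy in the gas phase.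

What happens when that functional stays and only the basis set is changed? On the same structures the calculation arrives at a barrier of 45.9 kcal/mol in electronic energy above the reactant at its lowest located minimum at ωB97X-D/6-311+G(d,p)//B3LYP-D3(BJ)/def2-SVP in the gas phase. The step as a whole then carries a -1.2 kcal/mol reaction energy in electronic energy between the separate, relaxed molecules of the two sides at ωB97X-D/6-311+G(d,p)//B3LYP-D3(BJ)/def2-SVP in the gas phase. Set against B3LYP-D3(BJ)/def2-SVP, ωB97X-D/6-311+G(d,p)//B3LYP-D3(BJ)/def2-SVP raises the barrier, counted from the reactant at its lowest located minimum, by 4.8 kcal/mol, both in electronic energy in the gas phase.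

One level remains, and it differs from the level of the geometry in functional and basis set alike. Its single point gives a barrier of 49.7 kcal/mol in electronic energy above the reactant at its lowest located minimum at M06-2X/def2-TZVP//B3LYP-D3(BJ)/def2-SVP in the gas phase. The step as a whole comes to a 0.1 kcal/mol reaction energy in electronic energy between the separate, relaxed molecules of the two sides at M06-2X/def2-TZVP//B3LYP-D3(BJ)/def2-SVP in the gas phase. Set against B3LYP-D3(BJ)/def2-SVP, M06-2X/def2-TZVP//B3LYP-D3(BJ)/def2-SVP raises the barrier, counted from the reactant at its lowest located minimum, by 8.6 kcal/mol, both in electronic energy in the gas phase.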